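`c1ccc([C:5]2=[C:6](C3CCC3)[C:2](=[O:1])[C:4](=[O:8])[O:9]2)cc1>>[O+:8]#[C-:4].c1ccc([C:5](=[O:9])[C:6](C2CCC2)=[C:2]=[O:1])cc1`

`CC[C:6]1=[C:5](c2ccccc2)[O:9][C:4](=[O:8])[C:2]1=[O:1]>>CC[C:6]([C:5](c1ccccc1)=[O:9])=[C:2]=[O:1].[C-:4]#[O+:8]`

Each of the two reactions drawn here, read from left to right, is a loss of carbon monoxide from a furan-2,3-dione to an alpha-oxoketene.

The two structures differ at a single position: C6 carries a cyclobutyl group, a four-membered carbon ring joined through one of its ring carbons, in the cyclobutyl member, and an ethyl group, joined through its methylene carbon, in the ethyl member. All the rest of the drawing is common to both. Each reactant is a five-membered ring made up of C2, C4, O9, C5 and C6. C2 is a ketone carbon, double-bonded to O1. C4 is a carbonyl carbon, double-bonded to O8 and single-bonded to the ring oxygen O9. C5 bears a phenyl group and is double-bonded to C6. In both reactions two bonds break, O9-C4 and C4-C2, and no new bond forms between atoms that were apart. The ring opens, and C4 departs with O8 as carbon monoxide, C4-O8 rising to a triple bond. Among the remaining atoms, O9-C5 rises to a double bond, C2-C6 rises to a double bond, and C6-C5 drops to a single bond. The varied group stands on C6, an atom outside both breaking bonds; C6 is directly bonded to C2, which loses C4-C2, and to C5. The organic product in each case holds a ketene unit running from O1 through C2 to C6, and C6 also carries the carbonyl carbon C5, with O9 as its oxygen and the phenyl group still in place.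

The barriers are told in electronic energy, in the gas phase; gaps of 1.0 kcal/mol or less are left uncalled; a barrier means, for both members, the height above the reactant at its lowest located minimum; the energies at both levels rest on the geometries optimised at B3LYP-D3(BJ)/def2-SVP.

The barriers at B3LYP-D3(BJ)/def2-SVP are 34.2 kcal/mol for the cyclobutyl member and 35.6 kcal/mol for the ethyl member; the cyclobutyl member's is the lower by 1.4 kcal/mol.

At ωB97M-V/def2-TZVP one finds a barrier of 32.2 kcal/mol for the cyclobutyl member and of 33.6 kcal/mol for the ethyl member; the cyclobutyl member's is the lower by 1.4 kcal/mol.

Set against B3LYP-D3(BJ)/def2-SVP, ωB97M-V/def2-TZVP moves the cyclobutyl member's barrier by -2.0 kcal/mol and the ethyl member's by -2.0 kcal/mol: taken as the ethyl member's barrier less the cyclobutyl member's, the gap is +1.4 kcal/mol before the change and after, no move to the tenth.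

With 345 pairs of 238 reactions of this class counted, a single barrier moves by a median of 0.7 kcal/mol, the gap of a pair by a median of 0.5 kcal/mol, signs left aside; eight of ten gaps keep within 1.9 kcal/mol; counted over the 196 pairs whose gap is called at B3LYP-D3(BJ)/def2-SVP: the same order at ωB97M-V/def2-TZVP in 171, the other order in 2, too close to call in 23; the count holds this pair too.

With a further pair of the class in view, the gap at B3LYP-D3(BJ)/def2-SVP stands for the gap at ωB97M-V/def2-TZVP, give or take 1.9 kcal/mol in eight cases of ten; a single barrier moves further, though by less than twice as much: 0.7 kcal/mol in the median against 0.5 kcal/mol; these numbers leave aside how near either level comes to the truth.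

With 0.0 kcal/mol, the move of this pair's gap lies within the 1.9 kcal/mol that eight of ten keep; and the order stands: the lower barrier is the cyclobutyl member's at B3LYP-D3(BJ)/def2-SVP and at ωB97M-V/def2-TZVP.

How often such an estimate holds was counted on some computed cases of the class; for further cases it may hold less often.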